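`CC(=O)N(C)C[CH2:6][N+:5]#[C-:4]`

Look first at what sits on the reacting atoms. C6 is a methylene carbon, bonded to N5 of an isocyanide group, and its other neighbour is a second methylene that leads on to the amide nitrogen. N5 carries the formal positive charge and C4 the formal negative charge, and C4 has no other substituent. The reaction as drawn is `CC(=O)N(C)C[CH2:6][N+:5]#[C-:4]>>CC(=O)N(C)C[CH2:6][C:4]#[N:5]`. What has to change? The bond C6-N5 breaks and the bond C6-C4 forms, and the triple bond between C4 and N5 stays in the drawn product. The step drawn here, read from left to right, is a rearrangement of an isocyanide to a nitrile.

What would you expect from the structures alone? The forecaster expected the reaction to run downhill, since it mistook the cyano group, which in fact carries no formal charges, for a better resting place for those charges than the isocyanide. It thought the amide group too remote to alter this much. And the barrier? The forecaster reasoned that the migrating carbon must detach from nitrogen while only loosely attached to carbon in a bridged geometry. It expected no support for positive charge from a primary methylene with no stabilising substituents. It reasoned that the amide nitrogen could not take part directly.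

Now for the numbers. What follows is electronic energy at ωB97M-V/def2-TZVP on geometries from B3LYP-D3(BJ)/def2-SVP in the gas phase wherever nothing else is named, with each barrier counted from the reactant at its lowest located minimum. How high is the saddle point? The calculation places it at a barrier of 37.6 kcal/mol in electronic energy above the reactant at its lowest located minimum at ωB97M-V/def2-TZVP//B3LYP-D3(BJ)/def2-SVP in the gas phase. The blind forecast of 38.0 kcal/mol for the barrier in electronic energy above the reactant at its lowest located minimum at ωB97M-V/def2-TZVP//B3LYP-D3(BJ)/def2-SVP in the gas phase lies 0.4 kcal/mol over the calculated value and counts as a hit.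

That is the bare electronic figure, so let us walk through the other kinds of energy. Zero-point energy is the vibrational energy that a molecule keeps even at absolute zero, and each structure on the path has its own. Adding it brings you to a barrier of 35.7 kcal/mol in electronic energy with zero-point energy above the reactant at its lowest located minimum at ωB97M-V/def2-TZVP//B3LYP-D3(BJ)/def2-SVP in the gas phase. Next comes enthalpy, with a barrier of 35.6 kcal/mol in enthalpy above the reactant at its lowest located minimum at ωB97M-V/def2-TZVP//B3LYP-D3(BJ)/def2-SVP in the gas phase. What about free energy? The harmonic treatment gives a barrier of 35.8 kcal/mol in free energy (harmonic, 1 atm) above the reactant at its lowest located minimum at ωB97M-V/def2-TZVP//B3LYP-D3(BJ)/def2-SVP in the gas phase. Treat the low modes separately and you have a barrier of 35.8 kcal/mol in free energy (low modes after Grimme, 1 atm) above the reactant at its lowest located minimum at ωB97M-V/def2-TZVP//B3LYP-D3(BJ)/def2-SVP in the gas phase. Move the standard state and the harmonic treatment gives a barrier of 35.8 kcal/mol in free energy (harmonic, 1 M) above the reactant at its lowest located minimum at ωB97M-V/def2-TZVP//B3LYP-D3(BJ)/def2-SVP in the gas phase. Make both changes and you arrive at a barrier of 35.8 kcal/mol in free energy (low modes after Grimme, 1 M) above the reactant at its lowest located minimum at ωB97M-V/def2-TZVP//B3LYP-D3(BJ)/def2-SVP in the gas phase.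

What if you keep the geometries and change the method? On the geometries optimised at B3LYP-D3(BJ)/def2-SVP, the saddle point's and those of the minima on both sides, the barrier in electronic energy above the reactant at its lowest located minimum in the gas phase comes to 43.2 kcal/mol at B3LYP-D3(BJ)/def2-SVP, 40.3 kcal/mol at B3LYP/6-31G(d), 40.0 kcal/mol at B3LYP-D3(BJ)/def2-TZVP, 38.9 kcal/mol at M06-2X/def2-TZVP and 37.6 kcal/mol at ωB97M-V/def2-TZVP. Now take each shift in turn against the level of the geometries. Set against B3LYP-D3(BJ)/def2-SVP, B3LYP/6-31G(d)//B3LYP-D3(BJ)/def2-SVP lowers the barrier, counted from the reactant at its lowest located minimum, by 2.9 kcal/mol, both in electronic energy in the gas phase. Next, set against B3LYP-D3(BJ)/def2-SVP, B3LYP-D3(BJ)/def2-TZVP//B3LYP-D3(BJ)/def2-SVP lowers the barrier, counted from the reactant at its lowest located minimum, by 3.2 kcal/mol, both in electronic energy in the gas phase. Finally, set against B3LYP-D3(BJ)/def2-SVP, M06-2X/def2-TZVP//B3LYP-D3(BJ)/def2-SVP lowers the barrier, counted from the reactant at its lowest located minimum, by 4.4 kcal/mol, both in electronic energy in the gas phase.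

Where does the step lead? The path ends with a reaction energy in electronic energy between the minima at the two ends of the path at B3LYP-D3(BJ)/def2-SVP in the gas phase that comes to -20.2 kcal/mol. The step delivers a reaction energy in electronic energy between the minima at the two ends of the path at ωB97M-V/def2-TZVP//B3LYP-D3(BJ)/def2-SVP in the gas phase that comes to -20.7 kcal/mol. The calculation also has a reaction energy in electronic energy between the separate, relaxed molecules of the two sides at ωB97M-V/def2-TZVP//B3LYP-D3(BJ)/def2-SVP in the gas phase that comes to -20.7 kcal/mol. The blind forecast of -22.0 kcal/mol for the reaction energy in electronic energy between the separate, relaxed molecules of the two sides at ωB97M-V/def2-TZVP//B3LYP-D3(BJ)/def2-SVP in the gas phase lies 1.3 kcal/mol under the calculated value and counts as a hit.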